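`C[C:5](N)=[O:8].C[C:1](O)=[C:9](C)C`

Notes to self on this step, structures first. There are two small molecules. In the first, C5 carries a methyl group and an amino group and is double-bonded to O8, so this is an amide carbonyl. In the second, C1 carries a methyl group and a hydroxyl group and is double-bonded to C9, and C9 carries two methyl groups. No hydrogen sits directly on any of the four reacting atoms.

The reaction as drawn: `C[C:5](N)=[O:8].C[C:1](O)=[C:9](C)C>>C[C:5]1(N)[O:8][C:9](C)(C)[C:1]1(C)O`

Reading across the arrow, two bonds form, C1-C5 and C9-O8. C1-C9 drops to a single bond, and C5-O8 drops to a single bond. C1, C5, O8 and C9 end up in one four-membered ring with one oxygen and three carbons. C1 stands between C5 and C9 in that ring, and O8 stands between C5 and C9 on the other side. C5 keeps its methyl and amino groups, C1 keeps its methyl and hydroxyl groups, and C9 keeps its two methyl groups.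

What should happen, going by the structures alone? The forecaster reasoned that a thermal closure of two double bonds into this ring would have no allowed concerted route. It expected a strong orbital penalty and a barrier above those of ordinary polar additions. The forecaster argued that the nitrogen lone pair would feed the carbonyl and make C5 a poor electrophile. It reasoned that C9 would be the nucleophilic end of the other double bond, and it expected the pairing with O8 to be mismatched for a simple nucleophilic attack. That mismatch was thought to keep the barrier high. The forecaster expected C1-C5 to develop first, since the two carbon centres should have the larger and more diffuse orbitals. It reasoned that the hydroxyl group on C1 and the accepting carbon C5 would make this contact the leading one. C9-O8 would then close later, and that should give the path two stages through one transition state. The forecaster pictured that transition state as central, with the bond changes midway between the two ends of the path.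

Now the path, from the reactant end onward. The level is B3LYP-D3(BJ)/def2-SVP in the gas phase and the energies are given in electronic energy, unless something else is named; a barrier is counted from the complex of the two partners. Charges are IAO charges and bond orders are Wiberg bond orders in the IAO basis.

Look at the two new contacts on the climb, C1-C5 and C9-O8: their lengths and bond orders, with the energy beside them. 23% into the stretch of the path in which the bonds change, the electronic energy at B3LYP-D3(BJ)/def2-SVP in the gas phase stands at 56.7 kcal/mol above the complex of the two partners; C1-C5 is 2.10 Å long (bond order 0.21), C9-O8 is 2.19 Å long (0.04).

Next comes the top of the climb. Where does the transition state lie? The transition state comes at 38% of the stretch of the path in which the bonds change. The blind forecast that the transition state would be central does not hold: judged by how far the bond changes have come, the transition state is early.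

How high is that top? Getting over the saddle point means a 63.9 kcal/mol barrier in electronic energy above the complex of the two partners at B3LYP-D3(BJ)/def2-SVP in the gas phase. Right beside it stands a 63.1 kcal/mol barrier in electronic energy above the complex of the two partners at ωB97M-V/def2-TZVP//B3LYP-D3(BJ)/def2-SVP in the gas phase. The blind forecast of 47.0 kcal/mol for the barrier in electronic energy above the complex of the two partners at B3LYP-D3(BJ)/def2-SVP in the gas phase came out 16.9 kcal/mol too low.

Do the two new bonds change together or one after the other? At the transition state, C1-C5 is further along than C9-O8. C1-C5 reaches half of its change at 39% of the stretch of the path in which the bonds change, and C9-O8 reaches half of its change at 51% of that stretch. The blind forecast that C1-C5 would change before C9-O8 along the path has the numbers leaning its way: they put C1-C5 ahead, though not by enough on every measure for a firm call. As for the shape of the path, the forecast that the path would run in two stages does not hold: the path has a single stage.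

What is there to look at past the saddle point? The same two contacts, C1-C5 and C9-O8, with the energy beside them. 73% into the stretch of the path in which the bonds change, the electronic energy at B3LYP-D3(BJ)/def2-SVP in the gas phase stands at 42.7 kcal/mol above the complex of the two partners; C1-C5 is 1.73 Å long (bond order 0.82), C9-O8 is 1.86 Å long (0.67). At 73% of that stretch the path is not yet at its end: the energy there lies 30.0 kcal/mol above the minimum at the product end of the path. The calculation closes with a reaction energy in electronic energy between the minima at the two ends of the path at B3LYP-D3(BJ)/def2-SVP in the gas phase that comes to 12.7 kcal/mol.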